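A: Two bonds change in `c1c(cccn1)-c1oc2c(cc(c[c:5]2[Cl:4])N=C=S)n1.c1n[n-:6]cc1>>n1cc(-c2nc3cc(N=C=S)c[c:5](c3o2)-[n:6]2nccc2)ccc1.[Cl-:4]`: C5-N6 forms and C5-Cl4 breaks. The drawing shows an attack by an anionic nucleophile at a halogen-bearing aromatic carbon.

B: What surrounds C5 in the substrate?

A: C5 is a carbon of the benzene ring and bears Cl4. One neighbour of C5 is the fusion carbon that carries the oxygen of the oxazole ring; the other neighbour bears a hydrogen. Next along from that carbon sits the carbon with the isothiocyanate group. The pyridyl ring is attached to the oxazole ring, at the carbon between its oxygen and nitrogen.

B: And the attacking atom?

A: N6 carries the formal negative charge of the pyrazolide, and one of its ring neighbours is the second ring nitrogen. In the product, N6 is bonded to C5 and Cl4 stands alone as chloride.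

B: Then the open questions are these. How long are the two bonds at the saddle point? Which partner gives electrons? How high does the barrier lie?

A: Take the bonds on each side. The substrate has a C5-Cl4 separation of 1.72 Å at the reactant end of the path, and the product has C5-N6 at 1.40 Å at the path's product end.

B: And between those two pictures?

A: The two bonds show lengths of 1.95 Å for C5-N6 and 1.78 Å for C5-Cl4 at the saddle point. Charges and Wiberg bond orders were computed with GFN2-xTB. The calculation finds a C5-N6 bond order of 0.40 in the transition state, alongside a C5-Cl4 bond order of 0.91.

B: Which partner gives electrons?

A: The pyrazolide has given up charge at the saddle point, and the substrate has taken up charge at the saddle point.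

B: Now the height.

A: Geometries and energies are those of OrbMol v2 (a neural network potential). Values are gas-phase free energy (Grimme's treatment of low modes, 298 K, 1 atm), counted from the complex of the two partners, unless noted. In the calculation the step has a 16.4 kcal/mol barrier. The path started from a single starting conformer.

B: And the product side?

A: The step comes out with a reaction energy of -37.1 kcal/mol, from the first minimum to the last, the products lying together as one complex. The potential imitates ωB97M-V in def2-TZVPD. The energy of the saddle point was lowered by three tenths of a kcal/mol, a shift fitted to DFT on similar steps.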